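Take the bonds to be made and broken in `CC[C:8](C)=[C:3]=O.CC[C:9](C)=[C:7]=O>>CC[C@@:8]1(C)[C:3](=O)[C@:9](C)(CC)[C:7]1=O`. C8-C7 forms and C3-C9 forms, C8-C3 drops to a single bond, and C9-C7 drops to a single bond. The step drawn here, read from left to right, is a [2+2] cycloaddition of two ketenes to a cyclobutane-1,3-dione.

Both reactants are the same molecule, `CCC(C)=C=O`. In each one a carbon bearing a methyl group and an ethyl group is double-bonded to a carbon that also carries a double-bonded oxygen. C8 and C9 are the substituted carbons, C3 and C7 the carbons with oxygen. Each new bond joins the substituted carbon of one molecule to the oxygen-bearing carbon of the other. Read round the product, `CC[C@:8]1(C)[C:7](=O)[C@@:9](C)(CC)[C:3]1=O`, the ring runs C8, C3, C9, C7 and back to C8, so it is a four-membered ring. C3 and C7 are not bonded to each other, and neither are C8 and C9. Each ring carbon with oxygen keeps its carbon-oxygen double bond, and each of the other two ring carbons keeps its methyl and ethyl groups. Nothing leaves: every atom of both reactants ends up in the product.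

The saddle point and the minima on both sides were optimised at B3LYP-D3(BJ)/def2-SVP, and every other level here is a single point on those geometries. How high is the barrier at each level? How large is the reaction energy at each? And how far does each barrier stand from the one at the level of the geometry?

What follows is electronic energy at B3LYP-D3(BJ)/def2-SVP in the gas phase wherever nothing else is named, with each barrier counted from the separated molecules. For the climb to the saddle point, the calculation has a barrier of 14.3 kcal/mol in electronic energy above the separated molecules at B3LYP-D3(BJ)/def2-SVP in the gas phase. A change of basis set alone gives a barrier of 13.9 kcal/mol in electronic energy above the separated molecules at B3LYP-D3(BJ)/6-31G(d)//B3LYP-D3(BJ)/def2-SVP in the gas phase. With another functional and another basis set comes a barrier of 19.8 kcal/mol in electronic energy above the separated molecules at M06-2X/def2-TZVP//B3LYP-D3(BJ)/def2-SVP in the gas phase. A further functional on that basis set brings a barrier of 18.4 kcal/mol in electronic energy above the separated molecules at ωB97M-V/def2-TZVP//B3LYP-D3(BJ)/def2-SVP in the gas phase.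

Now the reaction energies, in the same order. From reactants to the four-membered ring, the calculation has a reaction energy of -33.7 kcal/mol in electronic energy between the separate, relaxed molecules of the two sides at B3LYP-D3(BJ)/def2-SVP in the gas phase. The change of basis set alone gives a reaction energy of -34.3 kcal/mol in electronic energy between the separate, relaxed molecules of the two sides at B3LYP-D3(BJ)/6-31G(d)//B3LYP-D3(BJ)/def2-SVP in the gas phase. The next single point comes to a reaction energy of -29.8 kcal/mol in electronic energy between the separate, relaxed molecules of the two sides at M06-2X/def2-TZVP//B3LYP-D3(BJ)/def2-SVP in the gas phase, and the last to a reaction energy of -34.4 kcal/mol in electronic energy between the separate, relaxed molecules of the two sides at ωB97M-V/def2-TZVP//B3LYP-D3(BJ)/def2-SVP in the gas phase.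

Back to the barrier, and to the distance of each single point from the level of the geometry. In electronic energy in the gas phase, the change from B3LYP-D3(BJ)/def2-SVP to B3LYP-D3(BJ)/6-31G(d)//B3LYP-D3(BJ)/def2-SVP moves the barrier, counted from the separated molecules, by 0.4 kcal/mol, which counts as about the same. Next, in electronic energy in the gas phase, the change from B3LYP-D3(BJ)/def2-SVP to M06-2X/def2-TZVP//B3LYP-D3(BJ)/def2-SVP raises the barrier, counted from the separated molecules, by 5.5 kcal/mol. Finally, in electronic energy in the gas phase, the change from B3LYP-D3(BJ)/def2-SVP to ωB97M-V/def2-TZVP//B3LYP-D3(BJ)/def2-SVP raises the barrier, counted from the separated molecules, by 4.1 kcal/mol.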